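Let us start with what stands on the board: `C[N+:6](=[CH2:1])[N-:2]C(=O)C(F)(F)F.c1cc([C:7]#[CH:4])co1>>C[N:6]1[CH2:1][CH:4]=[C:7](c2ccoc2)[N:2]1C(=O)C(F)(F)F`. C1 is a methylene end, doubly bonded to N6, and N6 carries a methyl group and the formal positive charge. Next to it sits N2 with the formal negative charge, and N2 bears a carbonyl group with a trifluoromethyl group on it. On the other partner, C4 is the alkyne carbon with its one hydrogen, and C7 carries a furan ring. Two bonds form: C1-C4 and N2-C7. C1-N6 drops to a single bond, and C4-C7, drawn triple on the left, is drawn double on the right. The product holds a new five-membered ring. The step drawn here, read from left to right, is a 1,3-dipolar cycloaddition of an azomethine imine to an alkyne.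

Now, what do we mean when we ask how high the barrier of this step is? Which energy do we quote, and from which zero do we count it? How far apart do those numbers lie? Let us fix a convention and walk outward from it. Our setting for the board is this: the setting, unless another is named: electronic energy, ωB97M-V/def2-TZVP//B3LYP-D3(BJ)/def2-SVP, the gas phase, with a barrier measured from the separated molecules. The saddle point of the step has a barrier that comes to 10.0 kcal/mol above the separated molecules, in electronic energy at ωB97M-V/def2-TZVP//B3LYP-D3(BJ)/def2-SVP in the gas phase.

That is the bare electronic number, and we now go through the kinds of energy one by one. The next rung of our ladder holds a barrier that comes to 10.6 kcal/mol above the separated molecules, in electronic energy with zero-point energy at ωB97M-V/def2-TZVP//B3LYP-D3(BJ)/def2-SVP in the gas phase. Then comes a barrier that comes to 10.3 kcal/mol above the separated molecules, in enthalpy at ωB97M-V/def2-TZVP//B3LYP-D3(BJ)/def2-SVP in the gas phase. The free energy of activation is the difference in free energy between the transition state and the reactants, the quantity that enters the rate constant of a step. On that rung the calculation places a barrier that comes to 24.1 kcal/mol above the separated molecules, in free energy (harmonic, 1 atm) at ωB97M-V/def2-TZVP//B3LYP-D3(BJ)/def2-SVP in the gas phase. A second treatment of the low modes brings us to a barrier that comes to 24.8 kcal/mol above the separated molecules, in free energy (low modes after Grimme, 1 atm) at ωB97M-V/def2-TZVP//B3LYP-D3(BJ)/def2-SVP in the gas phase. What about the standard state? With the other standard state, the harmonic treatment has a barrier that comes to 22.2 kcal/mol above the separated molecules, in free energy (harmonic, 1 M) at ωB97M-V/def2-TZVP//B3LYP-D3(BJ)/def2-SVP in the gas phase. The treatment of the low modes has a barrier that comes to 22.9 kcal/mol above the separated molecules, in free energy (low modes after Grimme, 1 M) at ωB97M-V/def2-TZVP//B3LYP-D3(BJ)/def2-SVP in the gas phase.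

From where do we count, though? Every number so far starts from the separated molecules. With a second starting point, the saddle point has a barrier that comes to 16.7 kcal/mol above the complex of the two partners, in electronic energy at ωB97M-V/def2-TZVP//B3LYP-D3(BJ)/def2-SVP in the gas phase. From the same complex we also have a barrier that comes to 17.8 kcal/mol above the complex of the two partners, in free energy (low modes after Grimme, 1 atm) at ωB97M-V/def2-TZVP//B3LYP-D3(BJ)/def2-SVP in the gas phase.

Where does the step lead? It ends in the ring of `CN1CC=C(c2ccoc2)N1C(=O)C(F)(F)F`. The step has a reaction energy that comes to -45.4 kcal/mol between the minima at the two ends of the path, in electronic energy at B3LYP-D3(BJ)/def2-SVP in the gas phase. It also has a reaction energy that comes to -46.3 kcal/mol between the minima at the two ends of the path, in electronic energy at ωB97M-V/def2-TZVP//B3LYP-D3(BJ)/def2-SVP in the gas phase.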